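The ring of atoms in which the bonds change has five members at the saddle point, and the reaction as drawn shows which atoms they are: `C1CC1[N+:6](=[CH2:9])[O-:5].COC[C:1]#[CH:3]>>COC[C:1]1=[CH:3][O:5][N:6](C2CC2)[CH2:9]1`. On the left stands a nitrone, `[CH2:9]=[N+:6]([O-:5])C1CC1`. Its carbon C9 is a methylene end, double-bonded to N6, and N6 also bears O5 and a cyclopropyl group. As drawn, N6 carries a plus charge and O5 a minus charge. Its partner is `[CH:3]#[C:1]COC`, an alkyne with a triple bond between C1 and C3. C3 is the terminal carbon and carries a hydrogen; C1 carries the methoxymethyl group.

I read the drawing this way: the nitrone brings a chain of three atoms, C9, N6 and O5, and the alkyne brings two, C1 and C3. The two ends of the chain are the atoms that take new partners. C9 bonds to C1 and O5 bonds to C3, so two new single bonds close a ring. The alkyne has two different ends, so the new bonds can go on in two ways; here the oxygen ends up on the carbon with the hydrogen, and the methylene end on the carbon with the methoxymethyl group.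

The product is `COC[C:1]1=[CH:3][O:5][N:6](C2CC2)[CH2:9]1`. In it N6 has three single bonds, to O5, C9 and the cyclopropyl carbon, and neither N6 nor O5 carries a formal charge. What was the triple bond is now the ring's one double bond, between C1 and C3. The cyclopropyl group and the methoxymethyl group take no part: they ride along on N6 and C1, and none of their bonds change. How much does it cost to get there?

Each number in a solvent rests on single points at the gas-phase geometries, in electronic energy at B3LYP-D3(BJ)/def2-SVP, and is set against the gas phase; the barrier is counted from the complex of the two partners; up to 0.5 kcal/mol counts as about the same. For this step the calculation gives a barrier of 15.7 kcal/mol in the gas phase. In the conductor-like model acetonitrile raises the barrier by 1.2 kcal/mol and toluene raises it by 0.7 kcal/mol. In SMD acetonitrile raises the barrier by 0.7 kcal/mol and toluene raises it by 0.4 kcal/mol: the second counts as about the same as in the gas phase. Which of the two continuum models is used, the conductor-like one or SMD, moves the barrier by no more than 0.5 kcal/mol for either solvent. By charge is meant the IAO charge. The labelled atoms are C1 and C3 of the alkyne and C9, N6 and O5 of the nitrone; at them C9-C1 and O5-C3 form, C9-N6 drops to a single bond and C1-C3 drops to a double bond. Signs aside, the labelled atoms bear 0.27 e less charge at the transition state than at the reactant end of the path. Of every 100 steps computed alike whose labelled atoms bear over 0.10 e less charge, signs aside, at the transition state, acetonitrile in the conductor-like model lowers the barrier in 31, leaves it about the same in 35 and raises it in 34: this step is one of the 34 with the higher barrier; in SMD acetonitrile raises this step's barrier.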